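`C/[N+:9]([CH2-:1])=[CH:5]\C#N.CCO[C:8]#[CH:6]`

The ylide `[CH2-:1]/[N+:9](C)=[CH:5]/C#N` has a methylene end, C1, and a second end, C5, which carries a cyano group; N9 stands between them and bears a methyl group. The alkyne partner has a terminal carbon, C6, with one hydrogen, and an internal carbon, C8, which bears the group that varies: an ethoxy group in `[CH:6]#[C:8]OCC`, a trifluoromethyl group in `[CH:6]#[C:8]C(F)(F)F`. Two bonds form, C1-C8 and C5-C6. The ethoxy product `CCO[C:8]1=[CH:6][C@H:5](C#N)[N:9](C)[CH2:1]1` and the trifluoromethyl product `C[N:9]1[CH2:1][C:8](C(F)(F)F)=[CH:6][C@H:5]1C#N` are five-membered rings. So the varied group sits directly on C8, an atom that gains a bond, and C6 lies next to it.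

The forecaster reasoned that donation from the ylide into the empty orbital of the alkyne should govern the reaction. It expected the trifluoromethyl group to pull that orbital down by induction and to ease the bending of the alkyne ends. It expected the ethoxy group to raise the same orbital through its oxygen lone pair. The forecaster concluded that the trifluoromethyl member would have the lower barrier and committed to a size for the gap.

Barriers are counted from the separated molecules; unless something else is named they are given in electronic energy, in the gas phase, at ωB97M-V/def2-TZVP//B3LYP-D3(BJ)/def2-SVP. On the direction of the effect, the blind forecast that the trifluoromethyl member would have the lower barrier holds: the barrier in electronic energy above the separated molecules at ωB97M-V/def2-TZVP//B3LYP-D3(BJ)/def2-SVP in the gas phase for the trifluoromethyl member, -3.3 kcal/mol, is lower than that for the ethoxy member, 2.1 kcal/mol. The blind forecast of 4.0 kcal/mol for the gap by which the trifluoromethyl member would lie below the other, both barriers taken in electronic energy above the separated molecules at ωB97M-V/def2-TZVP//B3LYP-D3(BJ)/def2-SVP in the gas phase, came out 1.4 kcal/mol too small, which counts as a hit. In the calculation, the barrier in electronic energy above the separated molecules at ωB97M-V/def2-TZVP//B3LYP-D3(BJ)/def2-SVP in the gas phase of the ethoxy member lies 5.4 kcal/mol above that of the trifluoromethyl member. Beside it stands a further comparison of the pair: the barrier in electronic energy above the separated molecules at B3LYP-D3(BJ)/def2-SVP in the gas phase for the trifluoromethyl member, -5.8 kcal/mol, is lower than that for the ethoxy member, -0.2 kcal/mol.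

The transition states come next, and the bond orders are of Wiberg's kind, in the IAO basis and the charges are IAO charges, at B3LYP-D3(BJ)/def2-SVP. The transition state is early in both members. The varied group stands on C8, and the new bond at that atom is C1-C8. C1-C8 at the transition state of the trifluoromethyl member, 2.47 Å, is longer than that bond at the transition state of the ethoxy member, 2.31 Å. At the neighbouring alkyne carbon, C6, the new bond is C5-C6. C5-C6 at the transition state of the trifluoromethyl member, 2.53 Å, is shorter than that bond at the transition state of the ethoxy member, 2.61 Å. Taken member by member, C1-C8 at the transition state of the ethoxy member, 2.31 Å, is shorter than C5-C6, 2.61 Å. For the other member, C1-C8 at the transition state of the trifluoromethyl member, 2.47 Å, is shorter than C5-C6, 2.53 Å, and C5-C6 and C1-C8 are about equally far along at the transition state of the trifluoromethyl member.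

The step ends at the ring, where the reaction energy in electronic energy between the separate, relaxed molecules of the two sides at ωB97M-V/def2-TZVP//B3LYP-D3(BJ)/def2-SVP in the gas phase for the trifluoromethyl member, -83.9 kcal/mol, is higher than that for the ethoxy member, -88.8 kcal/mol.

The charges remain to be read, beginning with the ylide carbons: the two members are about the same in the charge on C5 and the charge on C1, all at the transition state. On the carbon that bears the varied group, the charge on C8 at the transition state of the trifluoromethyl member, -0.14 e, is more negative than that at the transition state of the ethoxy member, 0.11 e. The terminal alkyne carbon completes the set: the charge on C6 at the transition state of the ethoxy member, -0.35 e, is more negative than that at the transition state of the trifluoromethyl member, -0.17 e.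

Does the charge on C6 at the transition state go along with the barrier here?

In this pair the lower barrier in electronic energy above the separated molecules at ωB97M-V/def2-TZVP//B3LYP-D3(BJ)/def2-SVP in the gas phase goes with the less negative charge on C6 at the transition state.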